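`CC(=O)O[C@:5]1(C)[CH2:2][CH:3]=[N:7]1>>CC(=O)O/[C:5](C)=[N:7]/[CH:3]=[CH2:2]`

`CC(=O)[C@:5]1(C)[CH2:2][CH:3]=[N:7]1>>CC(=O)/[C:5](C)=[N:7]/[CH:3]=[CH2:2]`

Taken from left to right as drawn, the one reaction is a four-electron ring opening of a 1-azetine and so is the other.

The single change between the two structures is the group on C5: the acetoxy member bears an acetoxy group there, joined through its single-bonded oxygen, and the acetyl member bears an acetyl group, joined through its carbonyl carbon. The left-hand side of each reaction is a four-membered ring holding one nitrogen atom. Its atoms run C5, C2, C3, N7 and back to C5. The right-hand side of each is an open chain running C2, C3, N7, C5. The C2-C5 bond breaks. Between C2 and C3, and between N7 and C5, the right-hand side has a double bond where the left-hand side has a single bond; between C3 and N7 it has a single bond where the left-hand side has a double bond. The changed group stands on C5, an atom whose bonds change, on both sides of each reaction.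

Two reaction energies within 1.0 kcal/mol of each other are too close to call; otherwise the more negative one is named as the lower; a reaction energy is, for both members, the difference between the reactant and the product, each at its lowest located minimum, left-hand side subtracted from right-hand side; neither the kind of energy nor the level changes: each number is an electronic reaction energy at B3LYP-D3(BJ)/def2-SVP; the four numbers rest on the structures optimised in the gas phase. In the gas phase the acetoxy member shows a reaction energy of -10.4 kcal/mol, the acetyl member one of -12.3 kcal/mol: the acetyl member is lower in reaction energy by 1.9 kcal/mol. The acetoxy member has a reaction energy of -10.0 kcal/mol in a conductor-like polarizable continuum model of acetonitrile, the acetyl member one of -11.0 kcal/mol; neither is named as the lower, since 1.0 kcal/mol is too close to call. The difference, the acetyl member's reaction energy less the acetoxy member's, is itself a reaction energy: that of a formal exchange, the acetyl member's reaction run forwards and the acetoxy member's run backwards. The step from the gas phase to the conductor-like model of acetonitrile changes the reaction energy of the acetoxy member by +0.4 kcal/mol and that of the acetyl member by +1.3 kcal/mol: the difference goes from -1.9 kcal/mol to -1.0 kcal/mol, a change of 0.9 kcal/mol. The count for this class covers 313 pairs built from 264 reactions: the median shift of a reaction energy is 0.9 kcal/mol in size, the median change of a difference 0.4 kcal/mol; eight in ten differences change by 0.8 kcal/mol or less; for the 232 pairs that can be ranked in the gas phase, the ranking in the conductor-like model of acetonitrile is the same in 218, reversed in none and too close to call in 14; this pair was itself counted. In the case of one more pair from this class, the difference in the conductor-like model of acetonitrile can be put equal to the one in the gas phase, a rule that is off by 0.8 kcal/mol or less eight times out of ten; the lower member stays the lower in 218 of 232 pairs that can be ranked; the 0.4 kcal/mol of a difference compares with 0.9 kcal/mol for a reaction energy on its own: at least double; the accuracy of the continuum model is not what these counts test. This pair: a change of 0.9 kcal/mol in the difference, outside the 0.8 kcal/mol that covers eight pairs in ten; the ranking that can be given in the gas phase, with the acetyl member lower, is too close to call in the conductor-like model of acetonitrile.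

How often such an estimate holds was counted on some computed cases of the class; for further cases it may hold less often.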